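Start with what sits at the reacting atoms in `C[Si](C)(C)O[C:8](=[CH2:4])[CH2:6][O:7][S@:9](C)=O>>C[Si](C)(C)O[C:8]([CH2:4][S:9](C)(=O)=[O:7])=[CH2:6]`: C8 carries a trimethylsilyloxy group and a double bond to the methylene end C4, and its other neighbour, the methylene C6, carries O7 of a methyl sulfinate ester. The step drawn here, read from left to right, is a [2,3] rearrangement of an allyl sulfinate to an allyl sulfone. In the reactant `[CH2:4]=[C:8]([CH2:6][O:7][S@:9](C)=O)O[Si](C)(C)C`, S9 has three groups on it: O7, a methyl group and a second oxygen, joined by a double bond, and as drawn S9 is a stereocentre. C6-O7 breaks and C4-S9 forms in the same step. At the saddle point the reacting atoms form a ring of five atoms. In the product `[CH2:6]=[C:8]([CH2:4][S:9](C)(=O)=[O:7])O[Si](C)(C)C`, C4 is a methylene between C8 and sulfur; C8-C6 rises to a double bond, C4-C8 drops to a single bond, and O7-S9 rises to a double bond. C6 is now the methylene end of the alkene. S9 now bears C4, the methyl group and two doubly bonded oxygens, which makes it the sulfur of a methyl sulfone. In the steps of this class one molecule passes through the saddle point; either barrier is a height above the reactant at its lowest located minimum; energies, harmonic frequencies and geometries are from B3LYP-D3(BJ)/def2-SVP, gas phase. A barrier with zero-point energy is the electronic barrier plus the change in the energy that vibrations retain at absolute zero. A correction of -1.5 kcal/mol leads from this step's barrier of 38.4 kcal/mol in electronic energy to 36.9 kcal/mol with zero-point energy. The corrections of 98 counted steps of the class have a median of -1.2 kcal/mol; four fifths lie from -1.5 kcal/mol to -0.9 kcal/mol; the step told here lies at the lower end of that range. Once 1.2 kcal/mol was taken off, the electronic barrier came within the margin, 0.3 kcal/mol, of the barrier with zero-point energy in at least four of five counted steps; estimate a further step likewise. Here: 37.2 kcal/mol with the median correction, 36.9 kcal/mol by the calculation: 0.3 kcal/mol apart, inside the margin.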